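In `COC(=O)c1ccc([C:2]2=[CH:1][C@@H:4]3O[C@H:6]2[CH:5]=[CH:3]3)cc1>>COC(=O)c1ccc(-[c:2]2[cH:1][cH:4]o[cH:6]2)cc1.[CH:3]#[CH:5]`, the bonds that have to be broken are C4-C3 and C6-C5. The bonds that have to be made arise between atoms already joined, as changes of bond order.

What is the reactant? It is a bicycle: a six-membered carbocycle spanned by one oxygen atom, which gives two five-membered rings that share the oxygen. C4 and C6 are the bridgeheads, and each carries the oxygen and one hydrogen. C4 is also bonded to C1 and C3, and C6 to C2 and C5. C1-C2 and C5-C3 are the two double bonds.

Where is the substituent? It stands on C2: a benzene ring with a methyl ester group para to the bicycle. C1, C3 and C5 each carry one hydrogen.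

Are the two bonds that break alike? As drawn, they are not. C6 is bonded to C2, the carbon with the aryl group, and C4 is bonded to C1, which carries only hydrogen.

What leaves? Cleaving C4-C3 and C6-C5 frees C3 and C5 as a two-carbon fragment, each carbon keeping its hydrogen. C5-C3 rises to a triple bond, and the fragment is acetylene.

What remains? C4, C1, C2, C6 and the oxygen remain as a five-membered ring, a furan. C4-C1 rises to a double bond. C2-C6 rises to a double bond. C1-C2 drops to a single bond. Both carbon-oxygen bonds stay in place. The aryl group stays on C2, so in the furan it stands on a carbon with no bond to the oxygen.

How is the whole change drawn? It takes three curved arrows around the carbocycle: from C4-C3 into C4-C1, from C1-C2 into C2-C6, and from C6-C5 into C5-C3. This is a retro-Diels-Alder reaction. Both bridgeheads are stereocentres in the reactant, and neither product has a stereocentre.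

How high is the barrier to this change?

Energies are electronic, at B3LYP-D3(BJ)/def2-SVP; the barrier is counted from the minimum at the reactant end of the path; each number in a solvent rests on single points at the gas-phase geometries and is set against the gas phase; 0.5 kcal/mol or less counts as about the same. The calculation finds a barrier of 36.9 kcal/mol in the gas phase.

Acetonitrile leaves the barrier unchanged to the tenth of a kcal/mol in the conductor-like model and raises it by 1.1 kcal/mol in SMD: the first counts as about the same as in the gas phase. Toluene leaves the barrier unchanged to the tenth of a kcal/mol in the conductor-like model and raises it by 1.5 kcal/mol in SMD: the first counts as about the same as in the gas phase. Between the two solvents in the conductor-like model the barrier does not differ to the tenth of a kcal/mol.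

The charges are IAO charges. The labelled atoms are the carbons of the carbocycle: the bridgeheads C4 and C6, where C4-C3 and C6-C5 break; C1 and C2, where C1-C2 drops to a single bond and C4-C1 and C2-C6 each rise to a double bond; and C3 and C5, where C5-C3 rises to a triple bond. Signs aside, the labelled atoms bear about as much charge at the transition state as at the reactant end of the path: within 0.10 e. Of every 100 of the 8,461 steps computed alike whose labelled atoms bear about as much charge, signs aside, at the transition state, within 0.10 e, acetonitrile in the conductor-like model lowers the barrier in 54, leaves it about the same in 33 and raises it in 13: this step is one of the 33 with about the same barrier; in SMD acetonitrile raises this step's barrier.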